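Start with what sits on the reacting atoms in `C/[N+:7]([O-:1])=[CH:6]/c1ccccc1Cl.C[C:3]#[CH:5]>>C[N:7]1[O:1][C:3](C)=[CH:5][C@H:6]1c1ccccc1Cl`. On the left you have a nitrone. N7 carries a methyl group and a formal positive charge. O1 is bonded to N7 and carries the formal negative charge. C6, joined to N7 by a double bond, carries one hydrogen and a phenyl ring with chlorine on the ring carbon next to the point of attachment. The other partner is propyne: C3 carries a methyl group, C5 carries a hydrogen, and a triple bond joins the two.

Which carbon meets which? Read the product. C6 is bonded to C5, the alkyne carbon with the hydrogen, and O1 is bonded to C3, the alkyne carbon with the methyl group. So C6-C5 forms and O1-C3 forms, and those are the two new bonds, both in the same step.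

What becomes of the bonds already there? C6-N7 drops to a single bond. C5-C3, a triple bond on the left, is a double bond on the right. Now walk around the product and count: N7, O1, C3, C5, C6, and back to N7. That is a five-membered ring, and the product as drawn carries no formal charges.

Where do the substituents end up? The methyl group stays on N7, the chlorophenyl ring stays on C6, C5 keeps its hydrogen, and C3 keeps its methyl group beside O1 in the ring. C6 now holds four different groups: hydrogen, the chlorophenyl ring, N7 and C5. The product is drawn with one defined configuration at that carbon.

And the saddle point between the two sides? There the reacting atoms form a ring of five atoms, with O1, C3, C5, C6 and N7 in it. How high is the barrier to reach it?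

No structure was relaxed in a solvent: each number there rests on single points at the gas-phase geometries and is set against the gas phase; energies are electronic, at B3LYP-D3(BJ)/def2-SVP, the barrier counted from the complex of the two partners; 0.5 kcal/mol or less counts as about the same. The calculation gives this step a barrier of 18.6 kcal/mol in the gas phase. In acetonitrile the conductor-like model raises the barrier by 2.2 kcal/mol and SMD raises it by 2.0 kcal/mol. In toluene the conductor-like model raises the barrier by 1.2 kcal/mol and SMD raises it by 1.0 kcal/mol. In the conductor-like model the barrier comes out 1.0 kcal/mol higher in acetonitrile than in toluene. The charges are IAO charges. The labelled atoms are O1, N7 and C6 of the nitrone and C3 and C5 of propyne; at them C6-C5 and O1-C3 form, C6-N7 drops to a single bond, and C5-C3 drops to a double bond. At the transition state the labelled atoms bear 0.16 e less charge, signs aside, than at the reactant end of the path. In every 100 steps computed alike whose labelled atoms bear over 0.10 e less charge, signs aside, at the transition state, acetonitrile in the conductor-like model lowers the barrier in 31, raises it in 34 and leaves it about the same in 35: this step belongs to the 34 with the higher barrier; in SMD acetonitrile raises this step's barrier.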